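Notes to self on one step: `C[C:1]#[N+:5][O-:7].CCS(=O)(=O)[C:4]#[N:3]>>CCS(=O)(=O)[c:4]1[o:7][n:5][c:1](C)[n:3]1`. Partner A is `C[C:1]#[N+:5][O-:7]`, which bears C1, N5 and O7, and partner B is `CCS(=O)(=O)[C:4]#[N:3]`, which bears N3 and C4.

The frontier orbitals of partner A are the HOMO of partner A at -6.8 eV at B3LYP-D3(BJ)/def2-SVP and the LUMO of partner A at 0.8 eV at B3LYP-D3(BJ)/def2-SVP. Those of partner B are the HOMO of partner B at -9.1 eV at B3LYP-D3(BJ)/def2-SVP and the LUMO of partner B at -1.2 eV at B3LYP-D3(BJ)/def2-SVP. Which filled orbital should I pair with which empty one? The gap from the HOMO of partner A to the LUMO of partner B at B3LYP-D3(BJ)/def2-SVP, 5.6 eV, is smaller than the gap from the HOMO of partner B to the LUMO of partner A at B3LYP-D3(BJ)/def2-SVP, 9.8 eV.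

As drawn, from left to right, this step is a 1,3-dipolar cycloaddition of a nitrile oxide to a nitrile.

Now the drawing. In partner A, C1 carries a methyl group and is triple-bonded to N5, which has the formal plus charge, and N5 is joined to O7, which has the formal minus charge. In partner B, C4 carries the ethylsulfonyl group through sulfur and is triple-bonded to N3. Two bonds form, C1-N3 and O7-C4, and these close a five-membered ring of C1, N5, O7, C4 and N3. The methyl group ends up on C1 and the sulfonyl group on C4, both ring carbons.

Things to settle: How many stages does the path have? How long are the new bonds at the saddle point, and how far has each come? What has happened to the triple bonds by then? Does charge move between the partners, and in which direction? What does it cost to bend each partner into shape? How high is the barrier, and where does the step end?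

The path has a single stage, and its saddle point has a single imaginary frequency of 403i cm-1. The optimised structure there shows 2.07 Å for C1-N3 and 2.17 Å for O7-C4 at the transition state. For scale, the finished ring has a C1-N3 distance of 1.38 Å at the product end of the path and an O7-C4 distance of 1.34 Å.

Next, the electronic picture, with one convention to note: by bond order is meant the Wiberg bond order in the IAO basis, by charge the IAO charge, at B3LYP-D3(BJ)/def2-SVP. The new bonds stand at a bond order of 0.29 for C1-N3 at the transition state and a bond order of 0.24 for O7-C4. At the transition state, C1-N3 and O7-C4 are about equally far along. The two forming bonds have made 23% of their change in bond order on average at the transition state, and the transition state is early. The bonds present in the starting molecules show a bond order of 2.16 for C1-N5 at the transition state, a bond order of 2.60 for N3-C4 and a bond order of 1.32 for N5-O7.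

Which way has charge gone? Partner A has given up 0.08 e of charge at the transition state, and partner B has taken up 0.08 e of charge at the transition state.

On to energies. Barriers are counted from the complex of the two partners; unless something else is named they are given in free energy (harmonic, 1 atm), in the gas phase, at ωB97M-V/def2-TZVP//B3LYP-D3(BJ)/def2-SVP. First, the price of bending each partner: the electronic distortion energy of partner A at B3LYP-D3(BJ)/def2-SVP in the gas phase, 21.1 kcal/mol, is larger than that of partner B, 3.7 kcal/mol. The 21.1 kcal/mol of electronic energy to distort partner A, the 3.7 kcal/mol of electronic energy to distort partner B and the electronic interaction energy of -20.7 kcal/mol between them add up to the barrier of 4.1 kcal/mol in electronic energy above the separated molecules at B3LYP-D3(BJ)/def2-SVP in the gas phase.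

So how high is the step in the reference numbers? The calculation gives a barrier in free energy (harmonic, 1 atm) above the complex of the two partners at ωB97M-V/def2-TZVP//B3LYP-D3(BJ)/def2-SVP in the gas phase that comes to 19.1 kcal/mol. And where does it end? The path closes with a reaction energy in free energy (harmonic, 1 atm) between the minima at the two ends of the path at ωB97M-V/def2-TZVP//B3LYP-D3(BJ)/def2-SVP in the gas phase that comes to -46.6 kcal/mol.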